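What changes in this step, atom by atom, from the left side to the right?

Look first at the groups around the reacting atoms in `CCS[C:9]([O:2][CH2:4][CH:5]=[CH2:1])=[S:6]>>CCS[C:9](=[O:2])[S:6][CH2:1][CH:5]=[CH2:4]`. C9 carries O2, S6 and the sulfur of an ethylthio group. O2 carries the methylene carbon C4, and the allyl chain runs on through C5, which bears one hydrogen, to the methylene carbon C1. As drawn, from left to right, this step is a [3,3] rearrangement of an O-allylic thiono compound to the S-allylic thiolo compound, drawn as one step.

The left molecule is a dithiocarbonate with the allyl group on oxygen and the ethyl group on sulfur. The right molecule is an isomeric dithiocarbonate with an allyl group on one sulfur and the ethyl group on the other. On the product side S6-C1 is the new bond, and O2-C4 is gone. C9-O2 rises to a double bond, and S6-C9 drops to a single bond. In the allyl chain, C4-C5 rises to a double bond, and C5-C1 drops to a single bond.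

The geometries come from B3LYP-D3(BJ)/def2-SVP and stay the same at both levels; the energies are electronic, in the gas phase; by reaction energy is meant the difference between the reactant and the product, each at its lowest located minimum. This step's reaction energy is -13.6 kcal/mol at M06-2X/def2-TZVP and -14.9 kcal/mol at ωB97M-V/def2-TZVP; that is a shift of -1.3 kcal/mol. Among the 344 steps counted for this class, the median shift is -1.4 kcal/mol and eight of ten fall between -1.8 kcal/mol and -1.1 kcal/mol; this step, one of those counted, lies inside that span. Given a further step of the class, take 1.4 kcal/mol off the value at M06-2X/def2-TZVP, and the result estimates its reaction energy at ωB97M-V/def2-TZVP, give or take 0.4 kcal/mol, that span's farthest reach from its median; the margin tells how well the one level can stand in for the other in this class, not how accurate either is. For this step the rule yields -13.6 kcal/mol less 1.4 kcal/mol, that is -15.0 kcal/mol; the calculation at ωB97M-V/def2-TZVP has -14.9 kcal/mol; 0.1 kcal/mol apart, inside the margin.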